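Step to keep straight: `O=c1o[cH:8][cH:5][cH:1][cH:2]1.CO/[CH:4]=[CH:9]/C=O>>CO[C@H:4]1[C@H:8]2OC(=O)[C@H:2]([CH:1]=[CH:5]2)[C@@H:9]1C=O`. Two new bonds have to be made, C2-C9 and C8-C4, and nothing is drawn as breaking outright; the rest is a reshuffling of double bonds. C9-C4 drops to a single bond. C5-C8 drops to a single bond, and so does C2-C1, while C1-C5 rises to a double bond. Reading the labels off the ring: C8 is the carbon bonded to the ring oxygen, and C2 is the carbon bonded to the carbonyl carbon. On the other molecule, C4 carries the methoxy group and C9 carries the carbonyl group. In the product the ring oxygen and its carbonyl carbon stay in place as a bridge between C8 and C2.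

As drawn, from left to right, this step is a Diels-Alder reaction of a 2-pyrone with an alkene. The saddle point has the s-cis shape: the oxygen of the carbonyl group on C9 is on the same side of its bond to C9 as the double bond C9-C4.

Questions for later me: how high is this saddle point? Counted from where? How much does the number move with the method used on a fixed geometry? What does a solvent continuum do to it? And where does the step end up?

Before any energy, the convention: what follows is electronic energy at ωB97M-V/def2-TZVP on geometries from B3LYP-D3(BJ)/def2-SVP in the gas phase wherever nothing else is named, with each barrier counted from the separated molecules. For the saddle point, the calculation gives a 24.5 kcal/mol barrier at ωB97M-V/def2-TZVP//B3LYP-D3(BJ)/def2-SVP in the gas phase, in electronic energy, above the separated molecules.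

The same saddle point also has a 31.7 kcal/mol barrier at ωB97M-V/def2-TZVP//B3LYP-D3(BJ)/def2-SVP in the gas phase, in electronic energy, above the complex of the two partners. How far apart do the two zeros lie? Counted from the complex of the two partners the barrier in electronic energy at B3LYP-D3(BJ)/def2-SVP in the gas phase is 10.2 kcal/mol higher than counted from the separated molecules. One caution: in a basis of this size each partner borrows the other's basis functions once the two are close, which lowers the complex and the transition state by a few kcal/mol against the separated molecules (basis-set superposition).

Now the method, with the structures held fixed. The barrier in electronic energy above the separated molecules in the gas phase, always with the saddle point and the minima on both sides as optimised at B3LYP-D3(BJ)/def2-SVP, comes to 20.2 kcal/mol at B3LYP-D3(BJ)/def2-SVP, 31.2 kcal/mol at B3LYP/6-31G(d), 22.6 kcal/mol at ωB97X-D/def2-SVP and 24.5 kcal/mol at ωB97M-V/def2-TZVP. Two shifts to note against the geometry's own method. From B3LYP-D3(BJ)/def2-SVP to B3LYP/6-31G(d)//B3LYP-D3(BJ)/def2-SVP the barrier, counted from the separated molecules, rises by 11.0 kcal/mol; both barriers are in electronic energy in the gas phase. From B3LYP-D3(BJ)/def2-SVP to ωB97X-D/def2-SVP//B3LYP-D3(BJ)/def2-SVP the barrier, counted from the separated molecules, rises by 2.4 kcal/mol; both barriers are in electronic energy in the gas phase.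

Last come the solvent continua, two solvents with two models each. The barrier, counted from the separated molecules, rises by 3.3 kcal/mol on the way from the gas phase into a conductor-like polarizable continuum model of acetonitrile, at B3LYP-D3(BJ)/def2-SVP, in electronic energy; the barrier, counted from the separated molecules, rises by 2.5 kcal/mol on the way from the gas phase into the SMD (solvation model based on density) continuum model of acetonitrile, at B3LYP-D3(BJ)/def2-SVP, in electronic energy. For the other solvent, the barrier, counted from the separated molecules, rises by 1.7 kcal/mol on the way from the gas phase into a conductor-like polarizable continuum model of toluene, at B3LYP-D3(BJ)/def2-SVP, in electronic energy; the barrier, counted from the separated molecules, rises by 1.7 kcal/mol on the way from the gas phase into the SMD (solvation model based on density) continuum model of toluene, at B3LYP-D3(BJ)/def2-SVP, in electronic energy.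

Where the step leads is the last thing to write down. The step has a -10.6 kcal/mol reaction energy at ωB97M-V/def2-TZVP//B3LYP-D3(BJ)/def2-SVP in the gas phase, in electronic energy, between the minima at the two ends of the path. The path shows a -2.0 kcal/mol reaction energy at B3LYP-D3(BJ)/def2-SVP in the gas phase, in electronic energy, between the minima at the two ends of the path.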